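Notes to self, starting with what sits at the reacting atoms as drawn: `COC(=O)[c:6]1c(=O)o[cH:5][cH:8][cH:1]1.CC(=O)N[CH:7]=[CH2:4]>>COC(=O)[C@@:6]12C(=O)O[C@@H:5]([CH:8]=[CH:1]1)[CH2:4][C@H:7]2NC(C)=O`.

The step drawn here, read from left to right, is a Diels-Alder reaction of a 2-pyrone with an alkene.

On the pyrone, C6 carries the methyl ester and is also bonded to the lactone carbonyl carbon, and it has no hydrogen. C5, at the other end of the diene, carries one hydrogen and is bonded to the ring oxygen. Between these two ends stand C1 and C8, each with one hydrogen. The alkene is an acetamide with a vinyl group on its nitrogen: C7 carries one hydrogen and that nitrogen, which also bears a hydrogen and the acetyl group, while C4 is the unsubstituted methylene end.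

The pairing is C6 with C7 and C5 with C4, which puts the ester-bearing carbon onto the amide-bearing carbon. C6-C7 forms and C5-C4 forms. With the diene drawn in its double-bond form, C6-C1 drops to a single bond, C8-C5 drops to a single bond, and C1-C8 rises to a double bond. C7-C4 drops to a single bond.

New in the product is a six-membered carbon ring with C1-C8 as its double bond, bridged across C6 and C5 by the lactone unit. C6 is now a quaternary carbon, C7 bears the amide nitrogen in a saturated position, and C4 is a methylene bonded to C5.

B3LYP-D3(BJ)/def2-SVP, gas phase, for energies, geometries and harmonic frequencies alike; in this class two molecules meet at the saddle point, and both barriers count from the separated molecules.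

The zero-point energy is the vibrational energy left at absolute zero; the saddle point's share less the starting point's is added to the electronic barrier.

A correction of +1.7 kcal/mol leads from this step's barrier of 7.1 kcal/mol in electronic energy to 8.8 kcal/mol with zero-point energy.

In the 180 steps counted for this class the median correction is +1.5 kcal/mol, four in five from +1.3 kcal/mol to +1.7 kcal/mol; this step's correction lies at the upper end of that range.

With only the electronic barrier of a further step in hand: add 1.5 kcal/mol, keep 0.2 kcal/mol as margin; at least four of five counted steps lay inside.

Here: 7.1 kcal/mol plus 1.5 kcal/mol makes 8.6 kcal/mol, against 8.8 kcal/mol computed: 0.2 kcal/mol apart, inside the margin.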